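Here is what we have on the board: `CCC[C:2]#[N+:7][S-:3].c1csc([C:6]#[CH:1])c1>>CCC[c:2]1[n:7][s:3][cH:1][c:6]1-c1cccs1`. C2 carries a propyl group and is joined to N7, and N7 is joined to S3. On the other molecule, C6 carries a thiophene ring through the ring carbon next to its sulfur, and C1 carries one hydrogen. Two bonds form, C2-C6 and S3-C1. The product has a five-membered ring, and that ring bears the propyl group and the thiophene ring.

The step drawn here, read from left to right, is a 1,3-dipolar cycloaddition of a nitrile sulfide to an alkyne.

What should we look for when these two meet? The forecaster reasoned that nitrile sulfides were among the more reactive dipoles. It thought the sulfur end would offer diffuse lone-pair density high in energy. The forecaster judged that the frontier orbitals of the dipole would lie close in energy to those of a conjugated alkyne. The forecaster expected a barrier in the range of reactive dipoles meeting activated alkynes. The forecaster reasoned that two pi bonds would be traded for two new single bonds. It argued that the weak dipole would be consumed and that a conjugated pair of rings would be produced. It reasoned that sulfur would form weaker bonds than oxygen, but it expected a strongly negative reaction energy all the same.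

So let us ask how high the climb is, and first agree on our terms. Unless something else is named, an energy here is an electronic energy at ωB97M-V/def2-TZVP on geometries from B3LYP-D3(BJ)/def2-SVP in the gas phase, and a barrier is counted from the separated molecules. The calculation gives a barrier of 10.1 kcal/mol in electronic energy above the separated molecules at ωB97M-V/def2-TZVP//B3LYP-D3(BJ)/def2-SVP in the gas phase. The blind forecast of 10.0 kcal/mol for the barrier in electronic energy above the separated molecules at ωB97M-V/def2-TZVP//B3LYP-D3(BJ)/def2-SVP in the gas phase was 0.1 kcal/mol too low, which counts as a hit.

Now the level of theory. Keeping the structures of the saddle point and of the minima on both sides as B3LYP-D3(BJ)/def2-SVP gave them, the barrier in electronic energy above the separated molecules in the gas phase is 5.4 kcal/mol at B3LYP-D3(BJ)/def2-SVP, 16.1 kcal/mol at B3LYP/6-31G(d), 8.2 kcal/mol at B3LYP-D3(BJ)/def2-TZVP, 11.3 kcal/mol at ωB97X-D/6-311+G(d,p) and 10.1 kcal/mol at ωB97M-V/def2-TZVP.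

We can set three of these against the level of the geometries. Going from B3LYP-D3(BJ)/def2-SVP to B3LYP/6-31G(d)//B3LYP-D3(BJ)/def2-SVP, in electronic energy in the gas phase, raises the barrier, counted from the separated molecules, by 10.7 kcal/mol. Likewise, going from B3LYP-D3(BJ)/def2-SVP to B3LYP-D3(BJ)/def2-TZVP//B3LYP-D3(BJ)/def2-SVP, in electronic energy in the gas phase, raises the barrier, counted from the separated molecules, by 2.8 kcal/mol. And going from B3LYP-D3(BJ)/def2-SVP to ωB97X-D/6-311+G(d,p)//B3LYP-D3(BJ)/def2-SVP, in electronic energy in the gas phase, raises the barrier, counted from the separated molecules, by 5.9 kcal/mol.

Last, we change what surrounds the molecules. Going from the gas phase to a conductor-like polarizable continuum model of toluene at B3LYP-D3(BJ)/def2-SVP, in electronic energy, raises the barrier, counted from the separated molecules, by 2.4 kcal/mol, and going from the gas phase to the SMD (solvation model based on density) continuum model of toluene at B3LYP-D3(BJ)/def2-SVP, in electronic energy, raises the barrier, counted from the separated molecules, by 3.5 kcal/mol. For the other continuum, going from the gas phase to a conductor-like polarizable continuum model of acetonitrile at B3LYP-D3(BJ)/def2-SVP, in electronic energy, raises the barrier, counted from the separated molecules, by 4.6 kcal/mol, and going from the gas phase to the SMD (solvation model based on density) continuum model of acetonitrile at B3LYP-D3(BJ)/def2-SVP, in electronic energy, raises the barrier, counted from the separated molecules, by 5.1 kcal/mol.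

Where does the step lead? The path ends with a reaction energy of -76.6 kcal/mol in electronic energy between the minima at the two ends of the path at ωB97M-V/def2-TZVP//B3LYP-D3(BJ)/def2-SVP in the gas phase. We also have a reaction energy of -68.9 kcal/mol in electronic energy between the minima at the two ends of the path at B3LYP-D3(BJ)/def2-SVP in the gas phase. Beside these stands a reaction energy of -84.4 kcal/mol in electronic energy between the separate, relaxed molecules of the two sides at ωB97M-V/def2-TZVP//B3LYP-D3(BJ)/def2-SVP in the gas phase. The blind forecast of -60.0 kcal/mol for the reaction energy in electronic energy between the separate, relaxed molecules of the two sides at ωB97M-V/def2-TZVP//B3LYP-D3(BJ)/def2-SVP in the gas phase was 24.4 kcal/mol too high.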